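On the board we have two ketenes and one aldehyde. In `C[CH:9]=[C:1]=O` a methyl group sits on C9, and in `O=[C:1]=[CH:9]Br` a bromine sits on that same carbon. C9 is the terminal ketene carbon and C1 is the central one. The aldehyde `[O:2]=[CH:6]C1OCCO1` is the partner in both cases, with its carbonyl carbon C6, its oxygen O2 and an acetal ring attached to C6. The bonds C9-C6 and C1-O2 form. The drawn product carries a four-membered lactone ring. The group that varies stands on an atom of a forming bond.

The forecaster reasoned that the decisive interaction would be the lone pair of O2 reaching for C1. The forecaster pictured C1 as the electron-poor site of the ketene. A bromine on C9 should pull density out of the ketene and should leave C1 more electrophilic. A methyl on C9 should push density in, and the forecaster thought that this would make the attack on C1 harder. The forecaster expected the bromo member to have the lower barrier, and it guessed the size of the gap too.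

The level is ωB97M-V/def2-TZVP//B3LYP-D3(BJ)/def2-SVP in the gas phase and the energies are given in electronic energy, unless something else is named; a barrier is counted from the separated molecules. The blind forecast that the bromo member would have the lower barrier holds: the barrier in electronic energy above the separated molecules at ωB97M-V/def2-TZVP//B3LYP-D3(BJ)/def2-SVP in the gas phase for the bromo member, 16.6 kcal/mol, is lower than that for the methyl member, 21.7 kcal/mol. As for the size of the difference, the blind forecast of 4.0 kcal/mol for the gap by which the bromo member would lie below the other, both barriers taken in electronic energy above the separated molecules at ωB97M-V/def2-TZVP//B3LYP-D3(BJ)/def2-SVP in the gas phase, came out 1.1 kcal/mol too small, which counts as a hit. The barrier in electronic energy above the separated molecules at ωB97M-V/def2-TZVP//B3LYP-D3(BJ)/def2-SVP in the gas phase of the methyl member lies 5.1 kcal/mol above that of the bromo member.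

Now we turn to the two transition states. Bond orders are Wiberg bond orders in the IAO basis and charges are IAO charges, at B3LYP-D3(BJ)/def2-SVP. The group stands on C9. The next bonds to ask about are C9-C6 and then C1-O2, and we keep an eye on C6 as well. The two members are about the same in the C9-C6 distance, the C1-O2 distance and the charge on C6, all at the transition state. The transition state is early in both members. At the transition state of the methyl member, C9-C6 and C1-O2 are about equally far along.

Next we look at C9 itself, where the group sits: the charge on C9 at the transition state of the methyl member, -0.28 e, is more positive than that at the transition state of the bromo member, -0.40 e. Over on C1 and O2 the methyl member carries 0.46 e on C1 at the transition state of the methyl member and -0.44 e on O2. On those atoms the bromo member carries 0.48 e on C1 at the transition state of the bromo member and -0.42 e on O2.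

Where the step ends, the reaction energy in electronic energy between the separate, relaxed molecules of the two sides at ωB97M-V/def2-TZVP//B3LYP-D3(BJ)/def2-SVP in the gas phase for the methyl member, -38.5 kcal/mol, is higher than that for the bromo member, -40.2 kcal/mol. Back at the barriers, the barrier in electronic energy above the separated molecules at B3LYP-D3(BJ)/def2-SVP in the gas phase for the bromo member, 11.6 kcal/mol, is lower than that for the methyl member, 17.9 kcal/mol.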